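In `CCCOC(N)=O`, drawn with labels as `CC[CH2:7]O[C:6](N)=[O:3]`, the carbonyl carbon C6 carries three heteroatoms: the doubly bonded oxygen O3, an amino group and the ester oxygen. That ester oxygen leads on to C7, a methylene carbon that bears H7 and an ethyl group. C7 and C6 are thus separated by one atom only, and H7 sits on the carbon that faces the carbonyl group across this oxygen. The product `CC[C@H:7]1O[C@@:6]1(N)[OH:3]` holds a ring of three atoms, made of C7, the ester oxygen and C6, and C6 now carries a hydroxyl group beside the amino group.

Reading the two structures against each other gives the changes. The bond C7-H7 breaks. The bond O3-H7 forms, which turns the carbonyl oxygen into the hydroxyl oxygen. The bond C7-C6 forms and closes the small ring. The bond C6-O3 drops to a single bond. All of this is written as one step, `CC[CH2:7]O[C:6](N)=[O:3]>>CC[C@H:7]1O[C@@:6]1(N)[OH:3]`, and at the saddle point the reacting atoms C7, H7, O3 and C6 form a ring of four atoms. The ester oxygen, the amino group and the ethyl group keep their bonds throughout.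

Two things stay open once the structures have been read. How high is the barrier for moving a hydrogen from carbon to oxygen across such a ring while a carbon-carbon bond closes? And how far does the answer depend on the level at which the energy is evaluated? The saddle point and the minima on both sides were optimised at B3LYP-D3(BJ)/def2-SVP; every other level is a single point on those geometries. A convention is needed for what comes next: unless something else is named, an energy here is an electronic energy at B3LYP-D3(BJ)/def2-SVP in the gas phase, and a barrier is counted from the minimum at the reactant end of the path.

For the step at the geometry's own level, the calculation finds a barrier of 85.0 kcal/mol in electronic energy above the minimum at the reactant end of the path at B3LYP-D3(BJ)/def2-SVP in the gas phase. The product side is described by a reaction energy in electronic energy between the minima at the two ends of the path at B3LYP-D3(BJ)/def2-SVP in the gas phase that comes to 43.1 kcal/mol.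

The nearest level by name leaves out the dispersion term, and there the result is a barrier of 84.9 kcal/mol in electronic energy above the minimum at the reactant end of the path at B3LYP/def2-SVP//B3LYP-D3(BJ)/def2-SVP in the gas phase. On the part played by that term, at B3LYP-D3(BJ)/def2-SVP, in electronic energy, the D3(BJ) dispersion term moves the barrier, counted from the minimum at the reactant end of the path, by 0.1 kcal/mol, which counts as about the same. The accompanying quantity for the products is a reaction energy in electronic energy between the minima at the two ends of the path at B3LYP/def2-SVP//B3LYP-D3(BJ)/def2-SVP in the gas phase that comes to 43.5 kcal/mol.

Next comes M06-2X/def2-TZVP, which yields a barrier of 85.4 kcal/mol in electronic energy above the minimum at the reactant end of the path at M06-2X/def2-TZVP//B3LYP-D3(BJ)/def2-SVP in the gas phase. As for the shift, set against B3LYP-D3(BJ)/def2-SVP, M06-2X/def2-TZVP//B3LYP-D3(BJ)/def2-SVP moves the barrier, counted from the minimum at the reactant end of the path, by 0.4 kcal/mol, which counts as about the same, both in electronic energy in the gas phase. For the two ends of the path this level has a reaction energy in electronic energy between the minima at the two ends of the path at M06-2X/def2-TZVP//B3LYP-D3(BJ)/def2-SVP in the gas phase that comes to 37.9 kcal/mol.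

The remaining level is ωB97M-V/def2-TZVP, whose single points return a barrier of 83.6 kcal/mol in electronic energy above the minimum at the reactant end of the path at ωB97M-V/def2-TZVP//B3LYP-D3(BJ)/def2-SVP in the gas phase. Its value for the products is a reaction energy in electronic energy between the minima at the two ends of the path at ωB97M-V/def2-TZVP//B3LYP-D3(BJ)/def2-SVP in the gas phase that comes to 38.6 kcal/mol. For the barrier, set against B3LYP-D3(BJ)/def2-SVP, ωB97M-V/def2-TZVP//B3LYP-D3(BJ)/def2-SVP lowers the barrier, counted from the minimum at the reactant end of the path, by 1.4 kcal/mol, both in electronic energy in the gas phase.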